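`COC/[CH:6]=[CH:9]/[CH2:2][O:5][C:7](SC)=[S:4]`

A: Start with the ring of six atoms in which the bonds change: S4, C7, O5, C2, C9 and C6. The step as drawn is `COC/[CH:6]=[CH:9]/[CH2:2][O:5][C:7](SC)=[S:4]>>COC[C@H:6]([CH:9]=[CH2:2])[S:4][C:7](SC)=[O:5]`.

B: Read the reactant for me. What is joined to what along that ring?

A: O5 links C2 to C7, and C7 is doubly bonded to S4. C2 is joined to C9, and C9 is doubly bonded to C6. C6 carries the methoxymethyl group, and C7 keeps its methylsulfanyl group on both sides of the arrow.

B: And what must change to reach the product?

A: S4-C6 forms and O5-C2 breaks. C7-O5 rises to a double bond and S4-C7 drops to a single bond. On the carbon side, C2-C9 rises to a double bond and C9-C6 drops to a single bond. In the product, S4 bridges C6 and C7, O5 is doubly bonded to C7, and C2 is a methylene end.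

B: What do we call that?

A: As drawn, from left to right, this step is a [3,3] rearrangement of an O-allylic thiono compound to the S-allylic thiolo compound, drawn as one step.

B: Where was the geometry found, and what shape does the ring take at the saddle point?

A: The saddle point and the minima on both sides were optimised at B3LYP-D3(BJ)/def2-SVP. At the saddle point the ring is a boat. Every other level here is a single point on those geometries.

B: Then three questions are open. How high is the barrier at the level of the geometries? What reaction energy comes with it? And what does each other level give for both?

A: What follows is electronic energy at B3LYP-D3(BJ)/def2-SVP in the gas phase, with each barrier counted from the reactant at its lowest located minimum, wherever nothing else is named. The step has a barrier of 22.4 kcal/mol at B3LYP-D3(BJ)/def2-SVP in the gas phase, in electronic energy, above the reactant at its lowest located minimum. The overall change comes with a -10.4 kcal/mol reaction energy at B3LYP-D3(BJ)/def2-SVP in the gas phase, in electronic energy, between the reactant and the product, each at its lowest located minimum.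

B: Next, PBE0-D3(BJ)/def2-SVP as a single point on those geometries?

A: Here the saddle point comes out with a barrier of 26.1 kcal/mol at PBE0-D3(BJ)/def2-SVP//B3LYP-D3(BJ)/def2-SVP in the gas phase, in electronic energy, above the reactant at its lowest located minimum. The overall change carries a -10.2 kcal/mol reaction energy at PBE0-D3(BJ)/def2-SVP//B3LYP-D3(BJ)/def2-SVP in the gas phase, in electronic energy, between the reactant and the product, each at its lowest located minimum. Set against B3LYP-D3(BJ)/def2-SVP, PBE0-D3(BJ)/def2-SVP//B3LYP-D3(BJ)/def2-SVP raises the barrier, counted from the reactant at its lowest located minimum, by 3.7 kcal/mol; both barriers are in electronic energy in the gas phase.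

B: And the remaining one, M06-2X/6-31G(d)?

A: This single point yields a barrier of 31.0 kcal/mol at M06-2X/6-31G(d)//B3LYP-D3(BJ)/def2-SVP in the gas phase, in electronic energy, above the reactant at its lowest located minimum. For the overall change it gives a -8.4 kcal/mol reaction energy at M06-2X/6-31G(d)//B3LYP-D3(BJ)/def2-SVP in the gas phase, in electronic energy, between the reactant and the product, each at its lowest located minimum. Set against B3LYP-D3(BJ)/def2-SVP, M06-2X/6-31G(d)//B3LYP-D3(BJ)/def2-SVP raises the barrier, counted from the reactant at its lowest located minimum, by 8.6 kcal/mol; both barriers are in electronic energy in the gas phase.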